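Two aldehydes meet the same diene, `C/[CH:4]=[CH:7]/[CH:6]=[CH:2]/Cl`. Its two ends are C4, which bears a methyl group, and C2, which bears a chlorine. The partner is `C[CH:9]=[O:3]` in the methyl member and `[O:3]=[CH:9]C(F)(F)F` in the trifluoromethyl member, and the one group that differs sits on C9, the carbonyl carbon. Two bonds form, C2-C9 and C4-O3. C6-C7 rises to a double bond, C2-C6 drops to a single bond, C7-C4 drops to a single bond and C9-O3 drops to a single bond. The product is a six-membered ring with O3 in it. C9 gains a bond to C2, so the changed group stands directly on a reacting atom.

What should the change do to the barrier? The forecaster reasoned that a methyl group would make the carbonyl a poor partner. It expected the three fluorines to pull density from C9 and to lower the carbonyl's empty orbital. It reasoned that C9 would then accept density from the diene terminus more willingly. The forecaster concluded that the trifluoromethyl member would have the lower barrier, and it guessed a definite size for the gap.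

The level is ωB97M-V/def2-TZVP//B3LYP-D3(BJ)/def2-SVP in the gas phase and the energies are given in electronic energy, unless something else is named; a barrier is counted from the separated molecules. Each member's transition state is the exo one; the endo paths are not compared here. On the direction of the effect, the blind forecast that the trifluoromethyl member would have the lower barrier holds: the barrier in electronic energy above the separated molecules at ωB97M-V/def2-TZVP//B3LYP-D3(BJ)/def2-SVP in the gas phase for the trifluoromethyl member, 17.5 kcal/mol, is lower than that for the methyl member, 24.8 kcal/mol. As for its size, the blind forecast of 5.0 kcal/mol for the gap by which the trifluoromethyl member would lie below the other, both barriers taken in electronic energy above the separated molecules at ωB97M-V/def2-TZVP//B3LYP-D3(BJ)/def2-SVP in the gas phase, came out 2.3 kcal/mol too small. In the calculation, the barrier in electronic energy above the separated molecules at ωB97M-V/def2-TZVP//B3LYP-D3(BJ)/def2-SVP in the gas phase of the trifluoromethyl member lies 7.3 kcal/mol below that of the methyl member.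

What do the two saddle points look like, bond by bond? Bond orders are Wiberg bond orders in the IAO basis and charges are IAO charges, at B3LYP-D3(BJ)/def2-SVP. The group stands on C9. The next bond to ask about is C2-C9. The optimised structures show lengths of 2.09 Å for C2-C9 and 2.00 Å for C4-O3 at the transition state of the methyl member and lengths of 2.11 Å for C2-C9 and 2.06 Å for C4-O3 at the transition state of the trifluoromethyl member. Across the pair, the two members are about the same in the C2-C9 distance, the charge on C2 and the charge on C4, all at the transition state. The bond that closes the ring at O3 is C4-O3. Here C4-O3 at the transition state of the trifluoromethyl member, 2.06 Å, is longer than that bond at the transition state of the methyl member, 2.00 Å.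

How is charge spread over the carbonyl atoms? The charge on C9 at the transition state of the methyl member, 0.17 e, is more positive than that at the transition state of the trifluoromethyl member, 0.10 e. On O3 the structures carry -0.45 e on O3 at the transition state of the methyl member and -0.43 e on O3 at the transition state of the trifluoromethyl member.

Where on the path does each saddle point lie? The transition state of the methyl member is central, while the transition state of the trifluoromethyl member is early.

Where does the step end? The reaction energy in electronic energy between the separate, relaxed molecules of the two sides at ωB97M-V/def2-TZVP//B3LYP-D3(BJ)/def2-SVP in the gas phase for the trifluoromethyl member, -34.4 kcal/mol, is lower than that for the methyl member, -27.9 kcal/mol.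

And the two barriers at the level used for the geometries? The barrier in electronic energy above the separated molecules at B3LYP-D3(BJ)/def2-SVP in the gas phase for the methyl member, 19.4 kcal/mol, is higher than that for the trifluoromethyl member, 10.9 kcal/mol.

And does the C4-O3 distance at the transition state go along with the barrier? In this pair the lower barrier in electronic energy above the separated molecules at ωB97M-V/def2-TZVP//B3LYP-D3(BJ)/def2-SVP in the gas phase goes with the longer C4-O3 distance at the transition state.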